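How high is the barrier of the following step? As drawn, it reads `c12cccc(c1nc([nH]2)C(C)([N:2](CCC[CH2:3][Br:1])C)C)C(N)=O>>C1CC[N+:2](C)(C(c2nc3c(cccc3[nH]2)C(=O)N)(C)C)[CH2:3]1.[Br-:1]`. As drawn, the step is a displacement of bromide by an amine of the same chain, which closes a ring.

In the reactant, N2 carries three carbon substituents: a methyl group, the four-carbon chain, and a carbon that bears two methyl groups and the benzimidazole ring, whose benzene part holds a primary amide group. That neighbouring carbon has no hydrogen. From N2 the chain runs through three methylene carbons to C3, a further methylene carbon that carries Br1. Two bonds change: N2-C3 forms and C3-Br1 breaks. One product is a cation containing a five-membered ring, and the other is bromide. In the cation, N2 bears four carbon substituents and a formal positive charge.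

These structures leave several questions open. How long are the two reacting bonds at the saddle point? How much of each bond is present there? How high does the energy climb, and where does the step finish?

The reactant shows C3-Br1 measuring 1.95 Å at the reactant end. The saddle point shows N2-C3 measuring 2.06 Å and C3-Br1 at 2.44 Å in the transition structure. The product has an N2-C3 distance of 1.52 Å at the product end of the path.

To compare the extent of bonding, note that bond orders are Wiberg values, by GFN2-xTB. The transition state carries a bond order of 0.31 for N2-C3 at the saddle and a bond order of 0.58 for C3-Br1.

The energy comes next. OrbMol v2 (a neural network potential) supplied both energies and geometries. Throughout, values are gas-phase electronic energy, counted from the minimum on the reactant side, unless noted. For the climb, the calculation yields a barrier that comes to 26.4 kcal/mol. The balance of the step is a reaction energy of -3.8 kcal/mol from start to end of the path, the products lying together as an ion pair. The path started from a single initial conformer. The potential imitates ωB97M-V in def2-TZVPD.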